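`[CH2:7]=[N+:9]=[N-:4].C[C:8]([N+](=O)[O-])=[CH2:1]`

I start with the ring. Five atoms carry every change at the saddle point: C7, N9 and N4 from `[CH2:7]=[N+:9]=[N-:4]`, C8 and C1 from `C[C:8]([N+](=O)[O-])=[CH2:1]`. I go round it once: C7, N9, N4, C1, C8, back to C7.

Now the bonds. C7-C8 forms. N4-C1 forms. That gives two new bonds, one at each end of the three-atom partner. C8-C1 drops to a single bond. C7-N9 drops to a single bond as well. C8 keeps its methyl group and its nitro group, and C1 is the methylene end of the alkene. The carbon end of the three-atom partner goes to the substituted carbon, the terminal nitrogen to the methylene carbon. The product is `CC1([N+](=O)[O-])CN=NC1`. Good, the step is clear.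

Next I need energies, and I fix the convention: the level is B3LYP-D3(BJ)/def2-SVP in the gas phase and the energies are given in electronic energy, unless something else is named; a barrier is counted from the separated molecules. The saddle point and the minima on both sides were optimised there. Every other level is a single point on those geometries.

What is open? How does the barrier differ when I go to each of the other levels? Which way does each shift go, and by how much? I keep the hybrid with its dispersion term and take the other basis set, then the two other levels by name.

With the Pople basis set, in electronic energy in the gas phase, the change from B3LYP-D3(BJ)/def2-SVP to B3LYP-D3(BJ)/6-31G(d)//B3LYP-D3(BJ)/def2-SVP lowers the barrier, counted from the separated molecules, by 1.8 kcal/mol. I note that and move on. For the next level, in electronic energy in the gas phase, the change from B3LYP-D3(BJ)/def2-SVP to M06-2X/6-311+G(d,p)//B3LYP-D3(BJ)/def2-SVP raises the barrier, counted from the separated molecules, by 1.6 kcal/mol. For the last one, in electronic energy in the gas phase, the change from B3LYP-D3(BJ)/def2-SVP to ωB97M-V/def2-TZVP//B3LYP-D3(BJ)/def2-SVP raises the barrier, counted from the separated molecules, by 3.5 kcal/mol.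

Those are the shifts. Now the heights themselves, in the same order of levels, with the geometry's own level in front: on the geometries optimised at B3LYP-D3(BJ)/def2-SVP, the saddle point's and those of the minima on both sides, the barrier in electronic energy above the separated molecules in the gas phase comes to 9.6 kcal/mol at B3LYP-D3(BJ)/def2-SVP, 7.9 kcal/mol at B3LYP-D3(BJ)/6-31G(d), 11.2 kcal/mol at M06-2X/6-311+G(d,p) and 13.1 kcal/mol at ωB97M-V/def2-TZVP.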